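The forecaster's opening thought started from the step as drawn, `O=c1o[cH:3][c:7](-c2ccccc2)[cH:5][cH:6]1.Cl[C:9]#[CH:8]>>O=C1O[C@H:3]2[C:7](c3ccccc3)=[CH:5][C@@H:6]1[CH:8]=[C:9]2Cl`. The step drawn here, read from left to right, is a Diels-Alder reaction of a 2-pyrone with an alkyne. Partner A is `O=c1[cH:6][cH:5][c:7](-c2ccccc2)[cH:3]o1`, which bears C3, C5, C6 and C7, and partner B is `[CH:8]#[C:9]Cl`, which bears C8 and C9. The six-membered ring of partner A holds the ring oxygen, the carbonyl carbon and the four carbons C3, C7, C5 and C6. C6 is bonded to the carbonyl carbon, C3 is bonded to the ring oxygen, and the phenyl group stands on C7, between C3 and C5. Partner B carries chlorine on C9 and hydrogen on C8. Two bonds form, C6-C8 and C3-C9, and none breaks. In the product as drawn, C5-C7 and C8-C9 are double bonds, and the ring oxygen and the carbonyl carbon remain as a bridge between C3 and C6.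

The forecaster pictured the ring as a four-carbon unit with C3 and C6 as its ends and the alkyne as the two-carbon partner. The forecaster reasoned that the carbonyl group would make partner A electron-poor. It mistook C6 for the electrophilic end because of its place next to the carbonyl carbon, and C3 for the electron-richer end; in this pyrone C3 is the electrophilic end and C6 the electron-richer one. The forecaster judged that chlorine would withdraw inductively and donate through its lone pairs. It inferred that the unsubstituted C8 would hold the richer pi density and should engage C6 more tightly. The forecaster expected C6-C8 to be shorter than C3-C9 at the transition state. The forecaster reasoned that an alkyne would be a poorer partner than an alkene because its linear unit would have to bend. It thought that chlorine would add little electronic activation. It expected the pyrone ring to resist losing its delocalization. Those three points should weigh on the barrier, and the forecaster judged its height from them. The forecaster expected a central transition state with both new bonds still incomplete.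

The optimised saddle point has a single imaginary frequency of 503i cm-1, and the path has a single stage. At the carbonyl end of the ring, the optimised structure has a C6-C8 distance of 2.35 Å at the transition state. The forecast of 2.18 Å for C6-C8 is 0.17 Å shorter than the calculated value. At the oxygen end, the calculation has a C3-C9 distance of 2.18 Å. The forecast of 2.38 Å for C3-C9 is 0.20 Å longer than the calculated value. Set side by side, C6-C8 at the transition state, 2.35 Å, is longer than C3-C9, 2.18 Å. For scale, the path closes with a C6-C8 distance of 1.53 Å at the product end of the path and a C3-C9 distance of 1.52 Å. Turning to the motion across the saddle point, of the stretching of the two forming bonds in the imaginary mode, C6-C8 makes up 34%; of the stretching of the two forming bonds in the imaginary mode, C3-C9 makes up 66%.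

The next question is how far each bond has come. In what follows, the bond orders are of Wiberg's kind, in the IAO basis and the charges are IAO charges, at B3LYP-D3(BJ)/def2-SVP. The forming bonds appear as C6-C8 with a bond order of 0.28 at the transition state and C3-C9 with a bond order of 0.34. Within the ring of partner A, the structure has C5-C7 with a bond order of 1.37, C6-C5 with a bond order of 1.44 and C7-C3 with a bond order of 1.33. The alkyne unit of partner B stands with C8-C9 with a bond order of 2.43. In terms of progress, C6-C8 has made 28% of its change in bond order, and C3-C9 has made 35% of its change in bond order. On average the two forming bonds stand at 31% of their change in bond order, and the calculation gives a synchronicity of 0.90 at the transition state. The blind forecast that the transition state would be central does not hold: the saddle point is early.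

On the frontier orbitals, the gap from the HOMO of partner A to the LUMO of partner B at B3LYP-D3(BJ)/def2-SVP, 7.3 eV, is larger than the gap from the HOMO of partner B to the LUMO of partner A at B3LYP-D3(BJ)/def2-SVP, 5.6 eV.

Energies come next. The level is ωB97M-V/def2-TZVP//B3LYP-D3(BJ)/def2-SVP in the gas phase and the energies are given in electronic energy, unless something else is named; a barrier is counted from the complex of the two partners. Over the whole step, the calculation has a reaction energy in electronic energy between the minima at the two ends of the path at ωB97M-V/def2-TZVP//B3LYP-D3(BJ)/def2-SVP in the gas phase that comes to -42.3 kcal/mol. The climb to the saddle point comes out as a barrier in electronic energy above the complex of the two partners at ωB97M-V/def2-TZVP//B3LYP-D3(BJ)/def2-SVP in the gas phase that comes to 26.9 kcal/mol. The blind forecast of 27.0 kcal/mol for the barrier in electronic energy above the complex of the two partners at ωB97M-V/def2-TZVP//B3LYP-D3(BJ)/def2-SVP in the gas phase lies 0.1 kcal/mol over the calculated value and counts as a hit.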